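Start with what the drawings show, before any number is asked for. Both reactions use the same dipole, `C[C:8](C)=[N+:4]=[N-:5]`, in which C8 carries two methyl groups and N5 stands at the opposite end of the chain C8, N4, N5. The partner is `C/[CH:1]=[CH:7]/[N+](=O)[O-]` in the nitro member and `C/[CH:7]=[CH:1]/C` in the methyl member. In both partners C1 carries a methyl group. The one change sits on C7, where the nitro member has a nitro group and the methyl member has a methyl group. C7 is a reacting atom, not a distant one. Two new bonds are drawn: C8-C7 forms and N5-C1 forms, while C7-C1 and C8-N4 each drop to a single bond. The product is a ring of five atoms: C8, N4, N5, C1 and C7.

What can a group placed directly on a reacting atom do to the barrier, and how much? The forecaster reasoned that the methyl partner would offer no low-lying empty orbital for C8 to attack. The forecaster expected the nitro group to lower the empty orbital of the alkene and, mistakenly, to concentrate it on C7 (that orbital is in fact larger on the far carbon, C1). It reasoned that this would make the main orbital interaction much stronger. The forecaster concluded that the nitro member should have the lower barrier, and it guessed the size of the gap as well.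

The level is ωB97M-V/def2-TZVP//B3LYP-D3(BJ)/def2-SVP in the gas phase and the energies are given in electronic energy, unless something else is named; a barrier is counted from the separated molecules. The blind forecast that the nitro member would have the lower barrier holds: the barrier in electronic energy above the separated molecules at ωB97M-V/def2-TZVP//B3LYP-D3(BJ)/def2-SVP in the gas phase for the nitro member, 5.2 kcal/mol, is lower than that for the methyl member, 15.3 kcal/mol. In the calculation, the barrier in electronic energy above the separated molecules at ωB97M-V/def2-TZVP//B3LYP-D3(BJ)/def2-SVP in the gas phase of the nitro member lies 10.1 kcal/mol below that of the methyl member. As for the size of that gap, the blind forecast of 8.5 kcal/mol for the gap by which the nitro member would lie below the other, both barriers taken in electronic energy above the separated molecules at ωB97M-V/def2-TZVP//B3LYP-D3(BJ)/def2-SVP in the gas phase, came out 1.6 kcal/mol too small, which counts as a hit.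

Two barriers are still only two numbers, and a sceptic wants to see the structures behind them. For the transition states, by bond order is meant the Wiberg bond order in the IAO basis, at B3LYP-D3(BJ)/def2-SVP. The transition state is early in both members.

The group stands on C7. The bond to ask about next is therefore the one that ends there. The share of its change in bond order that C8-C7 has made at the transition state of the methyl member, 34%, and that at the transition state of the nitro member, 30%, are about the same. The optimised structures have a C8-C7 distance of 2.33 Å at the transition state of the nitro member and a C8-C7 distance of 2.30 Å at the transition state of the methyl member.

What, then, of N5-C1, at the carbon that bears a methyl group in both members? The share of its change in bond order that N5-C1 has made at the transition state of the methyl member, 31%, is smaller than that at the transition state of the nitro member, 38%. Its length is the next thing to check: N5-C1 at the transition state of the nitro member, 2.09 Å, is shorter than that bond at the transition state of the methyl member, 2.25 Å.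

How evenly do the two new bonds change within each member? At the transition state of the methyl member, C8-C7 and N5-C1 are about equally far along. For the nitro member the two figures have to be read side by side: C8-C7 stands at 30% of its change in bond order at the transition state of the nitro member, and N5-C1 stands at 38% of its change in bond order.

Where does each step end? The reaction energy in electronic energy between the separate, relaxed molecules of the two sides at ωB97M-V/def2-TZVP//B3LYP-D3(BJ)/def2-SVP in the gas phase for the methyl member, -42.9 kcal/mol, and that for the nitro member, -43.0 kcal/mol, are about the same.

A sceptic has one more check to make. The barrier in electronic energy above the separated molecules at B3LYP-D3(BJ)/def2-SVP in the gas phase for the nitro member, 1.5 kcal/mol, is lower than that for the methyl member, 12.2 kcal/mol.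

And the N5-C1 distance at the transition state: does it go along with the barrier?

In this pair the lower barrier in electronic energy above the separated molecules at ωB97M-V/def2-TZVP//B3LYP-D3(BJ)/def2-SVP in the gas phase goes with the shorter N5-C1 distance at the transition state.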